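`CO/[CH:7]=[CH:9]/[CH2:5][O:3][C:4](SC)=[S:1]`

S1-C7 has to form and O3-C5 has to break as we read across the board from left to right: `CO/[CH:7]=[CH:9]/[CH2:5][O:3][C:4](SC)=[S:1]>>CO[C@@H:7]([CH:9]=[CH2:5])[S:1][C:4](SC)=[O:3]`. As drawn, from left to right, this step is a [3,3] rearrangement of an O-allylic thiono compound to the S-allylic thiolo compound, drawn as one step. Let us walk round the atoms. C4 carries the doubly bonded S1, the singly bonded O3 and a methylthio group, and that group stays on C4 from one side of the arrow to the other. O3 is tied to the methylene carbon C5, C5 is tied to C9, and C9 is joined by a double bond to C7, which bears a methoxy group. So S1 has to reach the carbon with the methoxy group, while O3 lets go of the methylene end. In the same step C4-O3 rises to a double bond and S1-C4 drops to a single bond, while C5-C9 rises to a double bond and C9-C7 drops to a single bond.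

That leaves us some plain questions. Does the path stop at an intermediate on the way? Which moves before the other, S1-C7 or O3-C5? Where between reactant and product does the saddle point sit?

We can take them in turn. The path runs in one stage. At the saddle point the reacting atoms form a ring of six atoms, a chair. The optimised structure there has a single imaginary frequency of 246i cm-1. Its two key distances are lengths of 2.78 Å for S1-C7 and 2.05 Å for O3-C5 at the transition state. We hold these beside an O3-C5 distance of 1.45 Å at the reactant end of the path and an S1-C7 distance of 1.90 Å at the product end of the path.

To put a figure on progress we need a scale: by bond order is meant the Wiberg bond order in the IAO basis, by charge the IAO charge, at B3LYP-D3(BJ)/def2-SVP. The saddle point then shows a bond order of 0.19 for S1-C7 at the transition state and a bond order of 0.29 for O3-C5. How far has each bond come? S1-C7 has made 21% of its change in bond order, and O3-C5 has made 67% of its change in bond order. Along the path O3-C5 changes before S1-C7. As for the place on the path, the transition state is central, with a synchronicity of 0.48 at the transition state.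

Does charge gather on O3 as O3-C5 stretches? O3 shows a charge of -0.29 e on O3 at the reactant end of the path and then a charge of -0.42 e on O3 at the transition state. C7, the carbon that S1 is reaching, shows a charge of 0.09 e on C7 at the reactant end of the path and then a charge of 0.17 e on C7 at the transition state.

Now, how high is the climb, and where does the step end? The setting, unless another is named: electronic energy with zero-point energy, ωB97M-V/def2-TZVP//B3LYP-D3(BJ)/def2-SVP, the gas phase, with a barrier measured from the reactant at its lowest located minimum. The calculation gives a barrier that comes to 23.3 kcal/mol in electronic energy with zero-point energy above the reactant at its lowest located minimum at ωB97M-V/def2-TZVP//B3LYP-D3(BJ)/def2-SVP in the gas phase. Does a surrounding medium touch that climb? The barrier, counted from the reactant at its lowest located minimum, falls by 2.9 kcal/mol on the way from the gas phase into the SMD (solvation model based on density) continuum model of acetonitrile, at B3LYP-D3(BJ)/def2-SVP, in electronic energy. Across the whole step we have a -10.7 kcal/mol reaction energy in electronic energy with zero-point energy between the reactant and the product, each at its lowest located minimum at ωB97M-V/def2-TZVP//B3LYP-D3(BJ)/def2-SVP in the gas phase.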